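Which bonds have to be made, and which have to change, on the way through `CC[CH:6]=[C:3]=O.CO[CH:9]=[C:4]=O>>CC[C@@H:6]1[C:3](=O)[C@@H:9](OC)[C:4]1=O`?

The step drawn here, read from left to right, is a [2+2] cycloaddition of two ketenes to a cyclobutane-1,3-dione.

Two bonds have to be made, C6-C4 and C3-C9. No bond breaks outright, and nothing leaves: every atom of both molecules stands in the product. Two existing bonds change instead: C6-C3 drops to a single bond, and C9-C4 drops to a single bond.

Let us take the two molecules in turn. In `CC[CH:6]=[C:3]=O`, the carbon C3 carries two double bonds, one to C6 and one to oxygen. C6 bears a hydrogen and an ethyl group. In `CO[CH:9]=[C:4]=O`, the carbon C4 has the same arrangement, with one double bond to C9 and one to oxygen. C9 bears a hydrogen and a methoxy group, attached through the methoxy oxygen. Each molecule therefore brings one carbon that holds an oxygen by a double bond and one carbon that holds a substituent.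

Now pair them up. C6-C4 joins the ethyl-bearing carbon of one molecule to the carbonyl carbon of the other. C3-C9 joins the remaining carbonyl carbon to the methoxy-bearing carbon. C6 and C9 gain no bond to each other, and neither do C3 and C4. The carbon-oxygen double bonds at C3 and C4 are drawn double on both sides of the arrow, and the ethyl and methoxy groups are drawn intact on both sides as well.

What is new in `CC[C@H:6]1[C:4](=O)[C@H:9](OC)[C:3]1=O` is a four-membered ring, running C6, C3, C9, C4 and back to C6. C3 and C4 are now ketone carbons, each with two ring bonds. C6 now bears its ethyl group and hydrogen on the ring, C9 its methoxy group and hydrogen, and both are drawn as stereocentres.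

B3LYP-D3(BJ)/def2-SVP for energies, geometries and harmonic frequencies alike, ideal gases at 298.15 K and 1 atm each; in this class two molecules meet at the saddle point, and barriers count from the separated molecules. A Gibbs free energy of activation adds to the electronic barrier the changes in zero-point energy, thermal enthalpy and, times minus the temperature, entropy. 4.7 kcal/mol in electronic energy, 18.7 kcal/mol in free energy: a correction of +14.0 kcal/mol. By itself the entropy term is +13.0 kcal/mol: two molecules that moved freely are one unit at the saddle point, and that motion is now vibration. 99 reactions of the class are counted: their median correction is +13.8 kcal/mol, and four of five run from +12.9 kcal/mol to +14.7 kcal/mol; here it lies inside that range. For a further reaction of the class: its electronic barrier plus 13.8 kcal/mol, margin 0.9 kcal/mol: enough in at least four of five counted reactions. Here: 18.5 kcal/mol by the sum, 18.7 kcal/mol by the calculation: 0.2 kcal/mol apart, inside the margin.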